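Notes to self, drawing only for now: `C=C[C:8]#[N+:3][O-:9].COC(=O)[C:4]1=[CH:7]CCC1=O>>C=C[C:8]1=[N:3][O:9][C@@:4]2(C(=O)OC)C(=O)CC[C@@H:7]12`. On the left, C8 carries a vinyl group and is triple-bonded to N3, which bears the formal plus charge, and O9 on N3 bears the formal minus. That is a nitrile oxide with the vinyl group right on its carbon end. The other partner is a five-membered carbon ring with a double bond between C4 and C7. C4 carries the methyl ester group, and its other ring neighbour is the ketone carbon, so two carbonyl groups stand directly on C4. C7 carries one hydrogen and a ring methylene, and no carbonyl group stands on it.

The right-hand side says what has to happen. Two bonds form: C8-C7 and O9-C4. The carbon end of the nitrile oxide ends up on C7, the ring carbon with the hydrogen, and the oxygen end ends up on C4, the carbon with the ester and the ketone. C7-C4 drops to a single bond, and C8-N3 goes from triple to double as drawn. N3-O9 is drawn single on both sides, and the formal charges on N3 and O9 are gone in the product. C4 ends up bonded to O9, the ester carbon, the ketone carbon and C7. C7 ends up bonded to C8, C4, the ring methylene and its hydrogen. Both are drawn with a defined configuration. The vinyl double bond is drawn unchanged. The product is a fused bicycle, the new ring and the old carbon ring sharing C4 and C7. At the saddle point the reacting atoms C8, N3, O9, C4 and C7 form a ring of five atoms, and a carbonyl group on C4 is s-cis to the reacting C7-C4 double bond.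

Energies are electronic, at B3LYP-D3(BJ)/def2-SVP; the barrier is counted from the complex of the two partners; each number in a solvent rests on single points at the gas-phase geometries and is set against the gas phase; 0.5 kcal/mol or less counts as about the same. For this saddle point the calculation gives a barrier of 16.1 kcal/mol in the gas phase. In the conductor-like model acetonitrile lowers the barrier by 2.3 kcal/mol and toluene lowers it by 1.2 kcal/mol. In SMD acetonitrile lowers the barrier by 2.0 kcal/mol and toluene lowers it by 0.4 kcal/mol: the second counts as about the same as in the gas phase. Between the conductor-like model and SMD the barrier differs most for toluene: by 0.8 kcal/mol, SMD's being the higher. The ketone and the ester group stand on C4 on both sides of the arrow, and the vinyl group stands on C8. Charges are IAO charges. The labelled atoms are C8, N3 and O9 of the nitrile oxide and C4 and C7 of the ring double bond: C8-C7 and O9-C4 form there, C7-C4 drops to a single bond, C8-N3 goes from triple to double as drawn, and N3-O9 stands single in both drawings. Signs aside, the labelled atoms bear 0.12 e less charge at the transition state than at the reactant end of the path. In every 100 steps computed alike whose labelled atoms bear over 0.10 e less charge, signs aside, at the transition state, acetonitrile in the conductor-like model lowers the barrier in 31, raises it in 34 and leaves it about the same in 35: this step belongs to the 31 with the lower barrier; in SMD acetonitrile lowers this step's barrier.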